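Question: in the rearrangement `C[CH:4]1[CH2:9][CH:5]1[C:2](=O)CN>>C[CH:4]([C:2](=O)CN)[CH:5]=[CH2:9]`, which bonds change, what does the saddle point look like, and how high is the barrier?

Read the groups off the drawn reactant `C[CH:4]1[CH2:9][CH:5]1[C:2](=O)CN`. The ring has three carbons: C4, C9 and C5. C4 bears a methyl group and one hydrogen. C9 is a methylene group. C5 bears one hydrogen and the acyl carbon C2, which is double-bonded to oxygen and carries an aminomethyl group on its other side. In the product `C[CH:4]([C:2](=O)CN)[CH:5]=[CH2:9]` the ring is gone. There C2 sits on C4, beside the methyl group, and C5 and C9 make up a terminal vinyl group attached to C4.

Setting the two drawings side by side gives the list of changes. C4-C2 forms. C5-C2 breaks. C4-C9 breaks, which opens the ring. C5-C9 rises to a double bond. The reacting atoms C2, C4, C9 and C5 form a ring of four atoms at the transition state.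

What would one expect from the structures alone? The forecaster pictured the acyl carbon bridging the two ring carbons while the ring bond stretches. It reasoned that opening the ring bond releases energy stored in the small ring and that its electrons are redirected into the new double bond, so this bond should be well stretched at the saddle point. The forecaster thought that the bond from the acyl carbon to its old ring carbon would be elongated too, but to a smaller degree, because the acyl carbon would stay bridged until late. The ring bond was therefore expected to be the further along of the two. For the barrier, the forecaster argued that ring opening should help the energy balance, but that shifting a carbon substituent while the ring opens would not be an easy event.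

Now the geometry of the saddle point. The calculation gives 1.56 Å for C4-C2 and 1.61 Å for C5-C2 and 2.13 Å for C4-C9 at the transition state. On the ring bond: the forecast of 2.05 Å for C4-C9 was 0.08 Å too short, which counts as a hit. On the old bond of the acyl carbon: the forecast of 1.95 Å for C5-C2 was 0.34 Å too long. The two bonds of the acyl carbon can be set against each other: C4-C2 at the transition state, 1.56 Å, is shorter than C5-C2, 1.61 Å.

How far has each bond come? A word on the quantities used for this: the charges are IAO charges and the bond orders are of Wiberg's kind, in the IAO basis, at B3LYP-D3(BJ)/def2-SVP on the data set's geometries. For the new bond the calculation gives this share: C4-C2 stands at 86% of its change in bond order at the transition state. For the two breaking bonds, C5-C2 stands at 27% of its change in bond order, and C4-C9 stands at 61% of its change in bond order. On these two breaking bonds: the blind forecast that C4-C9 would be further along than C5-C2 at the transition state holds: at the transition state, C5-C2 is less advanced than C4-C9. The bond that becomes the vinyl double bond shows a C5-C9 bond order of 1.45 at the transition state. Over the whole set, the three forming and breaking bonds have made 58% of their change in bond order on average, and the transition state is central.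

What remains is the energy. The convention for it: the level is B3LYP-D3/TZVP in the gas phase and the energies are given in electronic energy, unless something else is named; a barrier is counted from the reactant as the data set optimised it on its own. The RGD1 data set reports no path followed from this saddle point at a DFT level; it assigned the saddle point to this reaction with a trained classifier; the energies, at B3LYP-D3/TZVP, are the set's own, and the bond orders and charges are ours, at B3LYP-D3(BJ)/def2-SVP on the set's geometries. For the forward direction the calculation gives a 77.7 kcal/mol barrier in electronic energy at B3LYP-D3/TZVP in the gas phase (above the reactant as the data set optimised it on its own). On this height: the blind forecast of 52.0 kcal/mol for the barrier in electronic energy at B3LYP-D3/TZVP in the gas phase (above the reactant as the data set optimised it on its own) was 25.7 kcal/mol too low. Comparing the two sides, the calculation gives a -2.6 kcal/mol reaction energy in electronic energy at B3LYP-D3/TZVP in the gas phase (between the molecules of the two sides, each as the data set optimised it on its own). For the way back it gives a reverse barrier in electronic energy at B3LYP-D3/TZVP in the gas phase (above the product as the data set optimised it on its own) that comes to 80.4 kcal/mol.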